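Question: what do the two molecules of this step become, and which labelled atoms are joined? In `[CH:6]#[N+:7][S-:1].C1CC[C:4](=[O:8])C1>>C1CC[C:4]2(C1)[CH:6]=[N:7][S:1][O:8]2`, C6 bears one hydrogen and C4 stands between two ring methylene groups. As drawn, from left to right, this step is a 1,3-dipolar cycloaddition of a nitrile sulfide to a carbonyl group. This way round is one of two ways in which these two partners could add; calculation alone does not settle which way such partners take in an experiment. The nitrile sulfide is a chain of three heavy atoms: C6 is triply bonded to N7, which bears the positive formal charge, and N7 is bonded to S1, which bears the negative one. The other partner is cyclopentanone, whose carbonyl carbon C4 is double-bonded to O8. On the right stands one molecule, a spiro compound with no formal charges. Its new bonds are C6-C4 and S1-O8. C4-O8 drops to a single bond, and C6-N7, triple on the left, is double on the right. The new ring holds five atoms: C4, C6, N7, S1 and O8. C4 is the spiro atom, shared with the cyclopentane ring. Reaction energies are differences between the separate, relaxed molecules of the two sides; the geometries come from B3LYP-D3(BJ)/def2-SVP and stay the same at both levels; the energies are electronic, in the gas phase. This step's reaction energy reads -13.8 kcal/mol at B3LYP-D3(BJ)/def2-SVP and -14.9 kcal/mol at B3LYP-D3(BJ)/def2-TZVP; that is a shift of -1.1 kcal/mol. In this class, with 63 steps counted, the median shift is +2.9 kcal/mol and eight of ten fall between +2.2 kcal/mol and +3.5 kcal/mol; not among those counted, this step lies under that span. On a further step of the class, the class's rule gives its reaction energy at B3LYP-D3(BJ)/def2-TZVP as the one at B3LYP-D3(BJ)/def2-SVP plus 2.9 kcal/mol; the margin is 0.7 kcal/mol, that span's farthest reach from its median; what the margin covers is the shift's spread among the counted steps, not the error of either level. On this step: -13.8 kcal/mol plus 2.9 kcal/mol gives -10.9 kcal/mol; the value computed at B3LYP-D3(BJ)/def2-TZVP is -14.9 kcal/mol, 4.0 kcal/mol away, outside the margin. For steps of this kind the more reliable ωB97M-V/def2-TZVP puts the reaction energy about 11 kcal/mol lower than B3LYP-D3(BJ)/def2-TZVP does, which would make it about -26 kcal/mol for this step.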